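`C=[CH:1][CH2:8][CH:3](N)[NH2:6]`

Look at the ring in which the bonds change: at the saddle point the reacting atoms C1, C8, C3 and N6 form a ring of four atoms. You can trace it in the labelled reactant `C=[CH:1][CH2:8][CH:3](N)[NH2:6]`. C1 is the inner carbon of the vinyl group, C8 is the methylene carbon next to it, C3 bears two amino groups, and N6 is the nitrogen of one of them.

What has to happen around that ring? N6-C1 forms. C8-C1 breaks, and N6-C3 breaks as well. C3-C8, drawn single in the reactant, rises to a double bond. The amino group moves from C3 to C1 while the chain is cleaved between C1 and C8. What do you get? Two fragments, `N[CH:3]=[CH2:8]` and `C=[CH:1][NH2:6]`, and without the labels both are the same molecule, `C=CN`.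

Now you need an energy, and an energy needs a convention. Here it is: barriers are counted from the minimum at the reactant end of the path; unless something else is named they are given in electronic energy, in the gas phase, at B3LYP-D3(BJ)/def2-SVP. The saddle point and the minima on both sides of it were optimised at that level, and every other level is a single point on those structures.

Two questions are open. How does the barrier of this step differ when you go to each of the other three levels? And how high is it at each of them?

Take the shifts one level at a time, beginning with the level that keeps the basis set of the geometries. You will find that going from B3LYP-D3(BJ)/def2-SVP to B3LYP/def2-SVP//B3LYP-D3(BJ)/def2-SVP, in electronic energy in the gas phase, moves the barrier, counted from the minimum at the reactant end of the path, by 0.2 kcal/mol, which counts as about the same. Next in line is a level with another basis set, and here going from B3LYP-D3(BJ)/def2-SVP to M06-2X/def2-TZVP//B3LYP-D3(BJ)/def2-SVP, in electronic energy in the gas phase, raises the barrier, counted from the minimum at the reactant end of the path, by 5.4 kcal/mol. What about the remaining level? There, going from B3LYP-D3(BJ)/def2-SVP to ωB97M-V/def2-TZVP//B3LYP-D3(BJ)/def2-SVP, in electronic energy in the gas phase, raises the barrier, counted from the minimum at the reactant end of the path, by 5.0 kcal/mol.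

Now you can read the barriers themselves, in the same order of levels. For this four-membered saddle point, keeping the structures of the saddle point and of the minima on both sides as B3LYP-D3(BJ)/def2-SVP gave them, the barrier in electronic energy above the minimum at the reactant end of the path in the gas phase is 73.0 kcal/mol at B3LYP-D3(BJ)/def2-SVP, 73.3 kcal/mol at B3LYP/def2-SVP, 78.4 kcal/mol at M06-2X/def2-TZVP and 78.1 kcal/mol at ωB97M-V/def2-TZVP.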